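In `O=[CH:3]O.C[C:6](O)=[C:1](C)C>>C[C:6](O)([C:3](=O)O)[CH:1](C)C`, the bonds to be made are C1-H3 and C6-C3, and the bond to be broken is C3-H3. Sorted by what happens to the bonds, this step stands with steps that start from two molecules, from a public data set, recomputed at one level, in which likewise a carbon-carbon bond forms, a carbon-hydrogen bond forms, a carbon-hydrogen bond breaks and a carbon-carbon double bond becomes a single bond. Membership goes by the changing bonds and by which of them share an atom, not by what else the molecules bear; the largest member has 10 non-hydrogen atoms. One molecule, `O=[CH:3]O`, is formic acid: its single carbon, C3, bears a carbonyl oxygen, a hydroxyl group and the hydrogen H3. The other, `C[C:6](O)=[C:1](C)C`, is an enol: its double bond joins C6 and C1, C6 bears a methyl group and a hydroxyl group, and C1 bears two methyl groups and no hydrogen. Formic acid adds across this double bond, with C3 bonded to the hydroxyl-bearing carbon C6 and the former H3 bonded to the dimethyl-substituted carbon C1. C6-C1 drops to a single bond. At the saddle point, C1, C6, C3 and H3 form a ring of four atoms. In the product, `C[CH:1](C)[C:6](C)(O)[C:3](=O)O`, C3 is the carbon of a carboxylic acid group attached to C6. C6 now bears that group, a methyl group, a hydroxyl group and C1, and C1 bears the former H3, two methyl groups and C6. Both barriers count from the separated molecules, at B3LYP-D3(BJ)/def2-SVP, with geometries and harmonic frequencies of that level, as ideal gases at 298.15 K and 1 atm each; in this class two molecules meet at the saddle point. To the electronic barrier are added the changes in zero-point energy and thermal enthalpy and the entropy term, which is minus the temperature times the change in entropy. The electronic barrier of this step, 54.8 kcal/mol, becomes 68.2 kcal/mol in free energy: the correction amounts to +13.4 kcal/mol. +14.9 kcal/mol is the entropy term by itself: where two molecules moved and turned freely, one unit does so at the saddle point, and the rest has become vibration. 72 of this class's steps give a median correction of +12.5 kcal/mol; their middle four fifths span +10.0 kcal/mol to +14.5 kcal/mol; the step told here lies inside that range. On a further step of the class add 12.5 kcal/mol to the electronic barrier and keep a margin of 2.5 kcal/mol: that held in at least four of five counted steps. On this step the rule predicts 67.3 kcal/mol, the calculation finds 68.2 kcal/mol, 0.9 kcal/mol away, inside the margin.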